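`C[C:3](=O)[C:7](=[O:1])[C:4](N)=O`

Reading the drawing of the reactant: C3 carries a methyl group and a doubly bonded oxygen, C4 carries an amino group and a doubly bonded oxygen, and C7 between them carries O1 as its own carbonyl oxygen. The reaction as drawn is `C[C:3](=O)[C:7](=[O:1])[C:4](N)=O>>[O+:1]#[C-:7].C[C:3](=O)[C:4](N)=O`. This step is classed by the bonds that change in it: a carbon-carbon bond forms, two carbon-carbon bonds break and a carbon-oxygen double bond becomes a triple bond; the other members are steps that start from one molecule, taken from two public data sets and computed anew, that share this pattern. The sorting looks at the changing bonds and at which of them share an atom, at nothing beyond in the molecule; the members hold up to 10 non-hydrogen atoms.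

The reactant `C[C:3](=O)[C:7](=[O:1])[C:4](N)=O` is an open chain with three carbonyl carbons in a row: a ketone carbon at C3, a ketone carbon at C7 and an amide carbon at C4. C7 is the middle one, with a carbon neighbour on each side, C3 on the acetyl side and C4 on the amide side. C7-C3 breaks and C7-C4 breaks, and C7 leaves the chain with O1 still on it. C7-O1 rises to a triple bond. At the saddle point C3, C4 and C7 form a three-membered ring, with O1 outside it. One product is carbon monoxide `[C-:7]#[O+:1]`, drawn with a formal plus on O1 and a formal minus on C7. The other is `C[C:3](=O)[C:4](N)=O`, where the new bond C4-C3 puts the ketone carbon C3 directly on the amide carbon C4.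

Counted from the minimum at the reactant end of the path: electronic energies, gas phase, geometries from B3LYP-D3(BJ)/def2-SVP throughout. 48.1 kcal/mol at B3LYP/def2-SVP, 47.1 kcal/mol at B3LYP-D3(BJ)/def2-SVP: this step's barrier moves by -1.0 kcal/mol between the two. Among the 37 steps of its class computed alike the median move is -0.8 kcal/mol; between -1.5 kcal/mol and 0.0 kcal/mol lie eight of ten: this step lies inside that span. To estimate the barrier at B3LYP-D3(BJ)/def2-SVP of a next step computed alike, take its barrier at B3LYP/def2-SVP, add the median of the class and keep 0.8 kcal/mol as allowance; eight of ten or more of the counted steps lay inside. Left as it stands, this step's 48.1 kcal/mol at B3LYP/def2-SVP lies 1.0 kcal/mol from its barrier at B3LYP-D3(BJ)/def2-SVP; adding the median gives 47.3 kcal/mol and leaves 0.2 kcal/mol: within the allowance. This step belongs to the 37 steps counted.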